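In `C[SiH:8](C)[C:6](c1ccncc1)=[O:3]>>C[SiH:8](C)[O:3][C:6]c1ccncc1` one bond has to be made, Si8-O3, and one has to be broken, Si8-C6. As drawn, from left to right, this step is a 1,2-shift of silicon from carbon to oxygen in an acylsilane. The reactant, `C[SiH:8](C)[C:6](c1ccncc1)=[O:3]`, is a neutral molecule with a carbonyl group, C6 doubly bonded to O3. Si8, the silicon of a dimethylsilyl group that carries its own hydrogen, is attached to C6 on this side. The third substituent on C6 is a pyridine ring, joined through the ring carbon opposite the ring nitrogen. The product, `C[SiH:8](C)[O:3][C:6]c1ccncc1`, is a neutral isomer of the reactant: a siloxycarbene, in which O3 bridges Si8 and C6. C6-O3 drops to a single bond in the drawing. C6 has three neighbours in the reactant and two in the product, with no hydrogen on it, and this two-coordinate carbon is the carbene centre. O3 has one neighbour in the reactant and two in the product. Si8 has four neighbours on each side of the arrow, with O3 replacing C6 among them. Energies, geometries and harmonic frequencies alike come from B3LYP-D3(BJ)/def2-SVP, gas phase; a reaction energy here is the product side's energy less the reactant side's, taken between the reactant and the product, each at its lowest located minimum; in this class one molecule becomes another; free energies are for ideal gases at 298.15 K, each species at 1 atm. The electronic reaction energy of this step, 31.2 kcal/mol, becomes 30.2 kcal/mol in free energy: the correction amounts to -1.0 kcal/mol. The entropy term alone comes to -0.3 kcal/mol: as many molecules leave as entered, and what changes is mostly vibration; the remaining -0.7 kcal/mol of the correction comes from zero-point energy and thermal enthalpy. Leaving the class aside and counting all 14,077 computed steps in which one molecule becomes another, none larger than 26 non-hydrogen atoms, the median correction is 0.0 kcal/mol, four in five from -1.7 kcal/mol to +2.8 kcal/mol; a step of an unknown class can go by its electronic reaction energy alone, give or take 2.8 kcal/mol. For the 105 steps counted in this class alone the correction has a median of -0.8 kcal/mol and spans -1.5 kcal/mol to -0.1 kcal/mol in four cases of five; the step told here stands inside that range. The finer rule puts the reaction energy in free energy of a further step of the class at its electronic reaction energy less 0.8 kcal/mol, margin 0.7 kcal/mol, as far as that range reaches from the median; such a margin covers the correction alone and says nothing of how accurate either reaction energy is. This step by the coarser rule: 31.2 kcal/mol unchanged, against 30.2 kcal/mol from the calculation, a gap of 1.0 kcal/mol, inside that rule's margin of 2.8 kcal/mol. By the class's median, 31.2 kcal/mol less 0.8 kcal/mol, the estimate for this step is 30.4 kcal/mol: a gap of 0.2 kcal/mol to the computed 30.2 kcal/mol, inside the class's margin of 0.7 kcal/mol; here the class's rule comes nearer.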